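Note to self, the step under study: `CO/[CH:1]=[CH:9]/[CH:5]=[C:3](/Cl)[CH3:4]>>CO[CH2:1]/[CH:9]=[CH:5]\[C:3](Cl)=[CH2:4]`. Bonds to keep straight: H4-C4 breaks and H4-C1 forms. C4 is the methyl carbon on C3, and C3 also carries the chlorine. C1 carries the methoxy group and stands at the other end of the open chain C4, C3, C5, C9, C1. The drawn structures ask for further changes along that chain: C3-C5 drops to a single bond, C9-C1 drops to a single bond, C4-C3 rises to a double bond and C5-C9 rises to a double bond. On the right-hand side C4 is a methylene end, and C1 holds two hydrogens beside the methoxy group.

As drawn, from left to right, this step is a [1,5]-sigmatropic hydrogen shift.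

Open questions for me: how high does the saddle point stand above the reactant, what does the reaction energy come to, and how far do those two numbers differ from level to level? The saddle point and the minima on both sides were optimised at B3LYP-D3(BJ)/def2-SVP, and every other level in these notes is a single point on those structures.

Convention for these notes: the level is B3LYP-D3(BJ)/def2-SVP in the gas phase, the energies are given in electronic energy and a barrier is counted from the reactant at its lowest located minimum, unless something else is named. For the hydrogen shift itself, the calculation has a barrier of 41.9 kcal/mol above the reactant at its lowest located minimum, in electronic energy at B3LYP-D3(BJ)/def2-SVP in the gas phase. Between the two ends of the step stands a reaction energy that comes to 12.5 kcal/mol between the reactant and the product, each at its lowest located minimum, in electronic energy at B3LYP-D3(BJ)/def2-SVP in the gas phase.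

Now the single points, one level at a time. The first of them gives the step a barrier of 44.1 kcal/mol above the reactant at its lowest located minimum, in electronic energy at B3LYP/6-31G(d)//B3LYP-D3(BJ)/def2-SVP in the gas phase. Going from B3LYP-D3(BJ)/def2-SVP to B3LYP/6-31G(d)//B3LYP-D3(BJ)/def2-SVP, in electronic energy in the gas phase, raises the barrier, counted from the reactant at its lowest located minimum, by 2.2 kcal/mol. The two ends of the step are separated by a reaction energy that comes to 13.5 kcal/mol between the reactant and the product, each at its lowest located minimum, in electronic energy at B3LYP/6-31G(d)//B3LYP-D3(BJ)/def2-SVP in the gas phase.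

On to the next single point, where the saddle point carries a barrier of 44.9 kcal/mol above the reactant at its lowest located minimum, in electronic energy at M06-2X/6-31G(d)//B3LYP-D3(BJ)/def2-SVP in the gas phase. Going from B3LYP-D3(BJ)/def2-SVP to M06-2X/6-31G(d)//B3LYP-D3(BJ)/def2-SVP, in electronic energy in the gas phase, raises the barrier, counted from the reactant at its lowest located minimum, by 3.0 kcal/mol. For the step as a whole, the entry is a reaction energy that comes to 12.6 kcal/mol between the reactant and the product, each at its lowest located minimum, in electronic energy at M06-2X/6-31G(d)//B3LYP-D3(BJ)/def2-SVP in the gas phase.

Another single point comes next, and the hydrogen shift has a barrier of 40.7 kcal/mol above the reactant at its lowest located minimum, in electronic energy at PBE0-D3(BJ)/def2-SVP//B3LYP-D3(BJ)/def2-SVP in the gas phase. Going from B3LYP-D3(BJ)/def2-SVP to PBE0-D3(BJ)/def2-SVP//B3LYP-D3(BJ)/def2-SVP, in electronic energy in the gas phase, lowers the barrier, counted from the reactant at its lowest located minimum, by 1.2 kcal/mol. Reactant and product stand apart by a reaction energy that comes to 13.4 kcal/mol between the reactant and the product, each at its lowest located minimum, in electronic energy at PBE0-D3(BJ)/def2-SVP//B3LYP-D3(BJ)/def2-SVP in the gas phase.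

Two single points remain, and the first assigns the step a barrier of 44.6 kcal/mol above the reactant at its lowest located minimum, in electronic energy at ωB97X-D/def2-TZVP//B3LYP-D3(BJ)/def2-SVP in the gas phase. Going from B3LYP-D3(BJ)/def2-SVP to ωB97X-D/def2-TZVP//B3LYP-D3(BJ)/def2-SVP, in electronic energy in the gas phase, raises the barrier, counted from the reactant at its lowest located minimum, by 2.7 kcal/mol. The entry for the whole step is a reaction energy that comes to 12.5 kcal/mol between the reactant and the product, each at its lowest located minimum, in electronic energy at ωB97X-D/def2-TZVP//B3LYP-D3(BJ)/def2-SVP in the gas phase.

That leaves the final single point, where the saddle point carries a barrier of 44.8 kcal/mol above the reactant at its lowest located minimum, in electronic energy at ωB97M-V/def2-TZVP//B3LYP-D3(BJ)/def2-SVP in the gas phase. Going from B3LYP-D3(BJ)/def2-SVP to ωB97M-V/def2-TZVP//B3LYP-D3(BJ)/def2-SVP, in electronic energy in the gas phase, raises the barrier, counted from the reactant at its lowest located minimum, by 2.9 kcal/mol. The notes close on a reaction energy that comes to 11.2 kcal/mol between the reactant and the product, each at its lowest located minimum, in electronic energy at ωB97M-V/def2-TZVP//B3LYP-D3(BJ)/def2-SVP in the gas phase.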